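The structures as drawn, `Oc1ccc(cc1)-c1c(C(=O)c2ccc(OCCNC([C:6](C)=[CH2:1])=O)cc2)c2ccc(cc2s1)O.C[C:5](C)C>>c1(ccc(OCCNC(=O)[C:6](C)[CH2:1][C:5](C)(C)C)cc1)C(=O)c1c(-c2ccc(cc2)O)sc2cc(O)ccc21`, show what surrounds the reacting atoms. C1 is a methylene carbon, with two hydrogens and a double bond to C6. C6 carries a methyl group and the carbonyl carbon of an amide, whose nitrogen links through a two-carbon chain and an ether oxygen to a benzene ring of the diaryl ketone. C5, the radical carbon of the tert-butyl radical, carries three methyl groups. The change drawn is an attack of a carbon radical at the methylene end of an alkene that bears a carbonyl group. One bond forms, C1-C5, and C1-C6 becomes a single bond. In the product, C6 is the carbon with the unpaired electron, and it bears its methyl group, the carbonyl group and C1.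

Two questions are open. How far apart are C1 and C5 at the saddle, and how far has C1-C6 stretched there? One yardstick for the second question is the alkene, with a C1-C6 separation of 1.33 Å at the reactant end. The computation shows a C1-C5 length of 2.31 Å at the transition state and C1-C6 measuring 1.36 Å at the saddle point. Set next to these are C1-C5 measuring 1.56 Å at the path's end and C1-C6 measuring 1.49 Å in the path's last minimum.

How high is the barrier, and where does the step finish? For the energies, values are gas-phase electronic energy, measured from the complex of both partners. Behind both geometries and energies stands OrbMol v2, a neural network potential. This step has a barrier that comes to 3.8 kcal/mol. For the step as a whole, the calculation returns a reaction energy of -24.4 kcal/mol between the two end minima. The barrier is counted from a single conformer and arrangement of the partners, and a lower one is not ruled out. The potential aims to copy ωB97M-V/def2-TZVPD.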